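Start with the bonds in `C[Si](C)(C)[C@H:2]1[C:9](=O)[CH:4]=[C:6]1Br>>C[Si](C)(C)/[CH:2]=[C:6](\Br)[CH:4]=[C:9]=O`. C9-C2 breaks. C9-C4 rises to a double bond, C6-C2 rises to a double bond, and C4-C6 drops to a single bond. The reactant is a four-membered ring with a ketone carbonyl in it, a bromine on one alkene carbon and a trimethylsilyl group on the saturated carbon; the product is an open chain ending in a ketene.

As a chemist who has to make and handle this ring, I want to know what it costs to open it. How high is the barrier? Does the answer change with the kind of energy quoted? From which point is the count taken? And where does the step end, relative to where it began?

The step drawn here, read from left to right, is an electrocyclic ring opening of a cyclobutenone to a vinylketene.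

Before any number, the ground rules: what follows is electronic energy at ωB97M-V/def2-TZVP on geometries from B3LYP-D3(BJ)/def2-SVP in the gas phase wherever nothing else is named, with each barrier counted from the reactant at its lowest located minimum. The bare figure for opening the ring is a barrier in electronic energy above the reactant at its lowest located minimum at ωB97M-V/def2-TZVP//B3LYP-D3(BJ)/def2-SVP in the gas phase that comes to 26.3 kcal/mol.

Now for the other kinds of energy, one at a time. The first correction on the bare figure leaves a barrier in electronic energy with zero-point energy above the reactant at its lowest located minimum at ωB97M-V/def2-TZVP//B3LYP-D3(BJ)/def2-SVP in the gas phase that comes to 24.6 kcal/mol. Going from electronic energy to electronic energy with zero-point energy at B3LYP-D3(BJ)/def2-SVP in the gas phase lowers the barrier, counted from the reactant at its lowest located minimum, by 1.7 kcal/mol. Enthalpy is the next stop, and here the calculation has a barrier in enthalpy above the reactant at its lowest located minimum at ωB97M-V/def2-TZVP//B3LYP-D3(BJ)/def2-SVP in the gas phase that comes to 24.7 kcal/mol. Going from electronic energy to enthalpy at B3LYP-D3(BJ)/def2-SVP in the gas phase lowers the barrier, counted from the reactant at its lowest located minimum, by 1.6 kcal/mol.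

The activation term that enters a rate estimate is the gap between the saddle point and the reactant once thermal motion at a given temperature and pressure is counted in. The harmonic treatment comes first and gives a barrier in free energy (harmonic, 1 atm) above the reactant at its lowest located minimum at ωB97M-V/def2-TZVP//B3LYP-D3(BJ)/def2-SVP in the gas phase that comes to 24.4 kcal/mol. Going from electronic energy to free energy (harmonic, 1 atm) at B3LYP-D3(BJ)/def2-SVP in the gas phase lowers the barrier, counted from the reactant at its lowest located minimum, by 1.9 kcal/mol. With the treatment of the low modes changed, the computed value is a barrier in free energy (low modes after Grimme, 1 atm) above the reactant at its lowest located minimum at ωB97M-V/def2-TZVP//B3LYP-D3(BJ)/def2-SVP in the gas phase that comes to 24.6 kcal/mol. Going from electronic energy to free energy (low modes after Grimme, 1 atm) at B3LYP-D3(BJ)/def2-SVP in the gas phase lowers the barrier, counted from the reactant at its lowest located minimum, by 1.7 kcal/mol.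

The standard state is the last item on this list. The harmonic treatment on the other standard state gives a barrier in free energy (harmonic, 1 M) above the reactant at its lowest located minimum at ωB97M-V/def2-TZVP//B3LYP-D3(BJ)/def2-SVP in the gas phase that comes to 24.4 kcal/mol. The low-mode treatment on that same standard state arrives at a barrier in free energy (low modes after Grimme, 1 M) above the reactant at its lowest located minimum at ωB97M-V/def2-TZVP//B3LYP-D3(BJ)/def2-SVP in the gas phase that comes to 24.6 kcal/mol.

Now the question of where the count begins. All the figures so far start from the reactant at its lowest located minimum. The minimum at the reactant end of the path is a starting point of its own, and from there the computed figure is a barrier in electronic energy above the minimum at the reactant end of the path at ωB97M-V/def2-TZVP//B3LYP-D3(BJ)/def2-SVP in the gas phase that comes to 26.3 kcal/mol.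

That leaves where the step leads. The step shows a reaction energy in electronic energy between the minima at the two ends of the path at ωB97M-V/def2-TZVP//B3LYP-D3(BJ)/def2-SVP in the gas phase that comes to 0.1 kcal/mol. It also shows a reaction energy in electronic energy between the minima at the two ends of the path at B3LYP-D3(BJ)/def2-SVP in the gas phase that comes to -1.5 kcal/mol.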